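Seeing the two structures, the forecaster thought of an alkyl group shifting from one atom to its neighbour. The drawing is `C[C:5](C)=[N+:1]([O-:4])[CH:2](C)C>>C[C:5](C)([N:1]=[O:4])[CH:2](C)C`. In the reactant `C[C:5](C)=[N+:1]([O-:4])[CH:2](C)C` the isopropyl carbon C2 is bonded to N1, which carries the formal positive charge. N1 is drawn with a double bond to C5 and a single bond to O4, the atom with the formal negative charge. In the product `C[CH:2](C)[C:5](C)(C)[N:1]=[O:4]` C2 is bonded to C5, and no formal charges remain. C5-C2 forms and C2-N1 breaks. The three atoms N1, C2 and C5 make up the small ring of the transition state.

The forecaster pictured C2 bridging both of its partners in one three-centre arrangement. It reasoned that the migrating carbon would have to hold more neighbours than it normally does, and that the gas phase should offer no cheaper ionic or open-shell alternative. The barrier was therefore expected to lie above what ordinary pericyclic reactions need. The forecaster thought the two methyl groups on the migrating carbon would help it carry some positive character, so the height should be tempered a little. The forecaster judged reactant and product to be of like stability, so the transition state should be central. Both partial bonds were expected to be stretched about equally, and the new carbon-carbon contact was guessed to be somewhat the longer of the two.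

Now the geometry of the saddle point, where the calculation gives 2.33 Å for C5-C2 and 2.10 Å for C2-N1 at the transition state. A word on the bookkeeping for what comes next: the charges are IAO charges and the bond orders are of Wiberg's kind, in the IAO basis, at B3LYP-D3(BJ)/def2-SVP on the data set's geometries. The calculation finds a C5-C2 bond order of 0.30 at the transition state and a C2-N1 bond order of 0.32. On how far each has come: C5-C2 has made 33% of its change in bond order, and C2-N1 has made 67% of its change in bond order. At the transition state, C5-C2 is less advanced than C2-N1. For the pair as a whole, on average the two forming and breaking bonds stand at 50% of their change in bond order at the transition state. The two other bonds that change show an N1-O4 bond order of 1.43 and a C5-N1 bond order of 1.35. The charges on the ring atoms come out as a charge of 0.02 e on N1, a charge of 0.01 e on C2 and a charge of 0.17 e on C5.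

With the geometry in hand, the question is how high the saddle point lies. On the convention for the energies: barriers are counted from the reactant as the data set optimised it on its own; unless something else is named they are given in electronic energy, in the gas phase, at B3LYP-D3/TZVP. The RGD1 data set gives the energies, at B3LYP-D3/TZVP; ours, on the set's geometries, are the bond orders and charges, at B3LYP-D3(BJ)/def2-SVP; the set assigned the saddle point to this reaction with a trained classifier, and it reports no path followed from it at a DFT level. For the forward direction the calculation gives a barrier in electronic energy at B3LYP-D3/TZVP in the gas phase (above the reactant as the data set optimised it on its own) that comes to 50.0 kcal/mol. Between the two sides it gives a reaction energy in electronic energy at B3LYP-D3/TZVP in the gas phase (between the molecules of the two sides, each as the data set optimised it on its own) that comes to 9.9 kcal/mol. At this level the calculation puts the product further above the reactant than the forecaster's guess of like stability implied. For the way back it gives a reverse barrier of 40.2 kcal/mol in electronic energy at B3LYP-D3/TZVP in the gas phase (above the product as the data set optimised it on its own).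

That leaves the four items one by one. On the height: the blind forecast of 45.0 kcal/mol for the barrier in electronic energy at B3LYP-D3/TZVP in the gas phase (above the reactant as the data set optimised it on its own) lies 5.0 kcal/mol under the calculated value. On the place of the saddle point: the blind forecast that the transition state would be central holds: the saddle point is central. On the forming bond: the blind forecast of 2.12 Å for C5-C2 at the transition state is 0.21 Å shorter than the calculated value. On the breaking bond: the forecast of 2.02 Å for C2-N1 is 0.08 Å shorter than the calculated value and counts as a hit.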